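In the step `Br[c:8]1[cH:9][cH:1]o[cH:3]1.c1ccc(/[CH:7]=[N:5]/c2ncco2)cc1>>Br[C:8]1=[CH:9][C@@H:1]2O[C@H:3]1[N:5](c1ncco1)[C@H:7]2c1ccccc1`, bromine sits on C8 of the furan ring, next to the ring carbon C3, and C9, next to the other ring carbon C1, bears hydrogen. The ring oxygen joins C1 and C3. In the partner, C7 carries phenyl and a hydrogen, and N5 carries an oxazole ring. The product joins C1 to C7 and C3 to N5, so two bonds form: C1-C7 and C3-N5. C7-N5 drops to a single bond, and C9-C8 rises to a double bond. The step drawn here, read from left to right, is a hetero-Diels-Alder reaction of a diene with a heterodienophile.

The saddle point between the two sides is the exo one, with phenyl as the reference group, and in it the reacting atoms form a ring of six atoms. This saddle point and the minima on both sides were optimised at B3LYP-D3(BJ)/def2-SVP; each further level is a single point on those geometries. How high is the barrier at each level, and what separates the levels in kcal/mol?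

What follows is electronic energy at B3LYP-D3(BJ)/def2-SVP in the gas phase, with each barrier counted from the separated molecules, wherever nothing else is named. Three single-point levels come next, taken in the order of their names. First, with B3LYP-D3(BJ)/def2-SVP as the reference, B3LYP/6-31G(d)//B3LYP-D3(BJ)/def2-SVP gives a barrier, counted from the separated molecules, that is 12.0 kcal/mol higher, in electronic energy in the gas phase. Then, with B3LYP-D3(BJ)/def2-SVP as the reference, M06-2X/def2-TZVP//B3LYP-D3(BJ)/def2-SVP gives a barrier, counted from the separated molecules, that is 3.4 kcal/mol higher, in electronic energy in the gas phase. Finally, with B3LYP-D3(BJ)/def2-SVP as the reference, ωB97M-V/def2-TZVP//B3LYP-D3(BJ)/def2-SVP gives a barrier, counted from the separated molecules, that is 1.3 kcal/mol higher, in electronic energy in the gas phase.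

Now the barriers themselves. On the geometries optimised at B3LYP-D3(BJ)/def2-SVP, the saddle point's and those of the minima on both sides, the barrier in electronic energy above the separated molecules in the gas phase comes to 19.5 kcal/mol at B3LYP-D3(BJ)/def2-SVP, 31.5 kcal/mol at B3LYP/6-31G(d), 22.9 kcal/mol at M06-2X/def2-TZVP and 20.8 kcal/mol at ωB97M-V/def2-TZVP.

What energy separates the two ends of the step? The product is a bridged bicycle that keeps the ring oxygen between C1 and C3 and the bromine on C8, with N5 now bonded to C3. For the whole step, the calculation arrives at a reaction energy that comes to -0.4 kcal/mol between the separate, relaxed molecules of the two sides, in electronic energy at B3LYP-D3(BJ)/def2-SVP in the gas phase. The first of the single-point levels yields a reaction energy that comes to 10.6 kcal/mol between the separate, relaxed molecules of the two sides, in electronic energy at B3LYP/6-31G(d)//B3LYP-D3(BJ)/def2-SVP in the gas phase. The second brings a reaction energy that comes to -1.1 kcal/mol between the separate, relaxed molecules of the two sides, in electronic energy at M06-2X/def2-TZVP//B3LYP-D3(BJ)/def2-SVP in the gas phase. The third yields a reaction energy that comes to -5.5 kcal/mol between the separate, relaxed molecules of the two sides, in electronic energy at ωB97M-V/def2-TZVP//B3LYP-D3(BJ)/def2-SVP in the gas phase.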